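Look at what each partner carries. In `[CH:8]#[N+:3][NH-:5]` one hydrogen stands on C8 and one on N5, with N3 between them. N3 bears the formal positive charge and N5 the formal negative one. In `C1C[CH:1]=[C:4](C2OCCO2)C1` a five-membered carbon ring holds the double bond C4-C1. C1 bears one hydrogen. C4 bears a second five-membered ring with two oxygen atoms, joined through the carbon that stands between those oxygens.

Which end goes to which carbon? Two ways of joining are open, and each closes a new five-membered ring of C8, N3, N5, C1 and C4. On path 1, C8-C1 forms and N5-C4 forms: `[CH:8]#[N+:3][NH-:5].C1C[CH:1]=[C:4](C2OCCO2)C1>>C1C[C@H:1]2[CH:8]=[N:3][NH:5][C@@:4]2(C2OCCO2)C1`. On path 2, C8-C4 forms and N5-C1 forms: `[CH:8]#[N+:3][NH-:5].C1C[CH:1]=[C:4](C2OCCO2)C1>>C1C[C@H:1]2[NH:5][N:3]=[CH:8][C@@:4]2(C2OCCO2)C1`. On both, C4-C1 drops to a single bond and C8-N3 drops to a double bond.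

What would the structures alone lead one to expect of the two barriers? The forecaster assumed that the oxygen-bearing ring on C4 would withdraw weakly and conjugate with nothing. It reasoned that C8 would be the nucleophilic end with the larger orbital coefficient. The forecaster thought that the largest accepting coefficient would sit on C1, the less substituted carbon. The forecaster argued that placing C8 on C4 beside that group would take more energy than placing the slimmer N5 there. The forecaster expected that path 1 would have the lower barrier.

Unless the sentence names something else, read every energy as electronic energy at ωB97M-V/def2-TZVP on geometries from B3LYP-D3(BJ)/def2-SVP in the gas phase and every barrier as measured from the separated molecules. For the two barriers, the blind forecast that path 1 would have the lower barrier does not hold: the barrier in electronic energy above the separated molecules at ωB97M-V/def2-TZVP//B3LYP-D3(BJ)/def2-SVP in the gas phase on path 2, 6.4 kcal/mol, and that on path 1, 6.6 kcal/mol, are about the same.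

How far have the bonds come at each transition state? At each, the reacting atoms form a ring of five atoms. The charges are IAO charges and the bond orders are of Wiberg's kind, in the IAO basis, at B3LYP-D3(BJ)/def2-SVP. The transition state is early in both paths. C8-C4 stands at 23% of its change in bond order at the transition state of path 2, and N5-C1 stands at 21% of its change in bond order. At the transition state of path 2, C8-C4 and N5-C1 are about equally far along. Turning to path 1, C8-C1 stands at 26% of its change in bond order at the transition state of path 1, and N5-C4 stands at 20% of its change in bond order.

What charge do the two carbons of the old double bond carry there? Path 2 shows a charge of -0.03 e on C4 at the transition state of path 2 beside a charge of -0.12 e on C1. Path 1 shows a charge of -0.15 e on C1 at the transition state of path 1 beside a charge of -0.01 e on C4. On the two ends of the other partner, the two paths are about the same in the charge on C8 and the charge on N5, all at the transition state.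

Can the two saddle points be told apart by height? The barrier in electronic energy above the separated molecules at ωB97M-V/def2-TZVP//B3LYP-D3(BJ)/def2-SVP in the gas phase of path 1 and that of path 2 lie 0.2 kcal/mol apart, which counts as about the same. Path 2 and path 1 lie too close to name a winner.

A second pair of barriers comes from the method behind the geometries. The barrier in electronic energy above the separated molecules at B3LYP-D3(BJ)/def2-SVP in the gas phase on path 2, 3.1 kcal/mol, and that on path 1, 2.6 kcal/mol, are about the same.

What remains is the energy between the two sides of each reaction. The reaction energy in electronic energy between the separate, relaxed molecules of the two sides at ωB97M-V/def2-TZVP//B3LYP-D3(BJ)/def2-SVP in the gas phase on path 1, -72.3 kcal/mol, is lower than that on path 2, -70.5 kcal/mol.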